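Read as drawn, the reacting carbons of `O=C1C=CC(=O)N1C[CH:5]=[CH2:6]` are the two alkene carbons of a side chain: C6 is a methylene end bearing two hydrogens, and C5 bears one hydrogen and a methylene link to the nitrogen of an imide ring. That ring has five members, with two carbonyl groups flanking its nitrogen and a carbon-carbon double bond of its own opposite it. The partner `[N-:4]=[N+:8]=[O:2]` is an open chain of three atoms with no substituent: N4 at one end with a formal negative charge, N8 in the centre with a formal positive charge, and O2 at the other end. The product side is `O=C1C=CC(=O)N1C[C@@H:5]1[N:4]=[N:8][O:2][CH2:6]1`. As drawn, from left to right, this step is a 1,3-dipolar cycloaddition of nitrous oxide to an alkene. On the product side, O2-C6 forms and N4-C5 forms, closing a five-membered ring that contains a nitrogen-nitrogen double bond. O2-N8 drops to a single bond, and C6-C5 drops to a single bond. No pair of atoms bonded on the left is parted on the right. The formal charges of N4 and N8 are absent from the product. C5 is now a stereocentre, drawn in one configuration, and it still carries the methylene link to the imide.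
Both levels are run on one set of geometries, from B3LYP-D3(BJ)/def2-SVP; by reaction energy is meant the difference between the separate, relaxed molecules of the two sides; all energies are electronic energies in the gas phase. From B3LYP-D3(BJ)/def2-SVP to B3LYP-D3(BJ)/def2-TZVP this step's reaction energy goes from -9.1 kcal/mol to -4.4 kcal/mol: the reaction energy shifts by +4.7 kcal/mol. Over 152 counted steps of this class, the shift has a median of +4.0 kcal/mol, eight of ten from +3.4 kcal/mol to +4.7 kcal/mol; this step, one of those counted, lies at the upper end of that span. With a further step of this class in hand, add 4.0 kcal/mol to its reaction energy at B3LYP-D3(BJ)/def2-SVP to estimate the one at B3LYP-D3(BJ)/def2-TZVP, give or take 0.7 kcal/mol (how far that span reaches from its median); the margin tells how well the one level can stand in for the other in this class, not how accurate either is. For this step the rule yields -9.1 kcal/mol plus 4.0 kcal/mol, that is -5.1 kcal/mol, where B3LYP-D3(BJ)/def2-TZVP gives -4.4 kcal/mol; the two values lie 0.7 kcal/mol apart, inside the margin.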